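Start with what is drawn. The nitrile oxide `Fc1ccccc1[C:8]#[N+:5][O-:3]` carries an ortho-fluorophenyl ring on C8. C8 is joined by a triple bond to N5, and N5 holds O3, with a formal positive charge on N5 and a formal negative charge on O3. The alkene `C[C:6](F)=[CH2:2]` has both its substituents, a fluorine and a methyl group, on C6, while C2 is a bare methylene end.

The two ends of the dipole, C8 and O3, each need an alkene carbon, and there are two ways to pair them. One path, substituted carbon at carbon, forms C8-C6 and O3-C2: `Fc1ccccc1[C:8]#[N+:5][O-:3].C[C:6](F)=[CH2:2]>>C[C@@:6]1(F)[C:8](c2ccccc2F)=[N:5][O:3][CH2:2]1`. The rival path, substituted carbon at oxygen, forms C8-C2 and O3-C6: `Fc1ccccc1[C:8]#[N+:5][O-:3].C[C:6](F)=[CH2:2]>>C[C@@:6]1(F)[O:3][N:5]=[C:8](c2ccccc2F)[CH2:2]1`. Each product has a five-membered ring made of C8, N5, O3, C6 and C2, and in each C6-C2 drops to a single bond and C8-N5 drops to a double bond. The two products are regioisomers. In `C[C@:6]1(F)[CH2:2][O:3][N:5]=[C:8]1c1ccccc1F` the carbon with the fluorine and the methyl group sits next to C8, and in `C[C@:6]1(F)[CH2:2][C:8](c2ccccc2F)=[N:5][O:3]1` that same carbon sits on O3.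

Which pairing should a chemist bet on from the drawings alone? The forecaster reasoned that C8 would be the electrophilic end of the dipole and O3 the nucleophilic end. It reasoned that the fluorine and the methyl group on C6 would push electron density through the pi bond toward C2. The forecaster expected that C2 would bond to C8, and it expected that C6 would pair with O3. The forecaster thought that the aryl ring on C8 would press against both the methyl group and the fluorine if C8 met C6, and it judged that the small oxygen end would tolerate that carbon easily. It argued that lone-pair donation from fluorine would help any positive character developing on C6 with oxygen as its partner. The forecaster expected that the substituted carbon at oxygen path would have the lower barrier. It guessed a definite size for the gap between the two barriers.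

What follows is electronic energy at ωB97M-V/def2-TZVP on geometries from B3LYP-D3(BJ)/def2-SVP in the gas phase wherever nothing else is named, with each barrier counted from the separated molecules. On the pairing of the two ends, the blind forecast that the substituted carbon at oxygen path would have the lower barrier holds: the barrier in electronic energy above the separated molecules at ωB97M-V/def2-TZVP//B3LYP-D3(BJ)/def2-SVP in the gas phase on the substituted carbon at carbon path, 18.7 kcal/mol, is higher than that on the substituted carbon at oxygen path, 15.0 kcal/mol. The blind forecast of 3.5 kcal/mol for the gap by which the substituted carbon at oxygen path would lie below the other, both barriers taken in electronic energy above the separated molecules at ωB97M-V/def2-TZVP//B3LYP-D3(BJ)/def2-SVP in the gas phase, came out 0.2 kcal/mol too small, which counts as a hit.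

Now to the two saddle points themselves, where in each case the reacting atoms form a ring of five atoms. The optimised structure on the substituted carbon at carbon path has C8-C6 at 2.19 Å and O3-C2 at 2.24 Å at the transition state of the substituted carbon at carbon path. By bond order is meant the Wiberg bond order in the IAO basis, at B3LYP-D3(BJ)/def2-SVP. On that scale, C8-C6 stands at 33% of its change in bond order at the transition state of the substituted carbon at carbon path, and O3-C2 stands at 29% of its change in bond order.

Turning to the substituted carbon at oxygen path, the saddle point shows C8-C2 at 2.22 Å and O3-C6 at 2.38 Å at the transition state of the substituted carbon at oxygen path. Read the same way, C8-C2 stands at 30% of its change in bond order, and O3-C6 stands at 19% of its change in bond order. The transition state is early in both paths.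

With both structures in view, the comparison comes down to the two barriers. The substituted carbon at oxygen path is favoured over the substituted carbon at carbon path, of the paths computed. Set against each other, the barrier in electronic energy above the separated molecules at ωB97M-V/def2-TZVP//B3LYP-D3(BJ)/def2-SVP in the gas phase of the substituted carbon at oxygen path lies 3.7 kcal/mol below that of the substituted carbon at carbon path.

The two regioisomeric products come next. The reaction energy in electronic energy between the separate, relaxed molecules of the two sides at ωB97M-V/def2-TZVP//B3LYP-D3(BJ)/def2-SVP in the gas phase on the substituted carbon at carbon path, -45.4 kcal/mol, is higher than that on the substituted carbon at oxygen path, -58.3 kcal/mol. For the same saddle points, the barrier in electronic energy above the separated molecules at B3LYP-D3(BJ)/def2-SVP in the gas phase on the substituted carbon at carbon path, 13.7 kcal/mol, is higher than that on the substituted carbon at oxygen path, 10.2 kcal/mol.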